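The bonds to make in `FC(F)(F)[C:1]#[N+:3][N-:9]c1ccccc1.Cl[C:2]#[CH:7]>>FC(F)(F)[c:1]1[n:3][n:9](-c2ccccc2)[cH:7][c:2]1Cl` are C1-C2 and N9-C7, and as drawn none has to break. A synthetic chemist reads this drawing by walking along the atoms. The starting molecule `FC(F)(F)[C:1]#[N+:3][N-:9]c1ccccc1` is a chain of three reacting atoms: C1, N3 and N9. C1 carries the trifluoromethyl group and N9 carries the phenyl ring. N3 stands in the middle with a formal plus charge, and N9 has a formal minus charge. Neither charge remains in the drawn product. The partner `[CH:7]#[C:2]Cl` brings two carbons joined by a triple bond, with chlorine on C2 and hydrogen on C7. C1-N3 and C2-C7 are both drawn triple at the start, and both are ring bonds at the end. The two ends of the chain each take one carbon of the partner, and a ring of five atoms closes. The trifluoromethyl group, the phenyl ring and the chlorine all stay on the atoms that brought them.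

The partner can arrive either way round, and this is the fork. The second way is `FC(F)(F)[C:1]#[N+:3][N-:9]c1ccccc1.Cl[C:2]#[CH:7]>>FC(F)(F)[c:1]1[n:3][n:9](-c2ccccc2)[c:2](Cl)[cH:7]1`, and here C1-C7 and N9-C2 form. The atoms in the ring are the same, and the products are isomers. On the substituted carbon at carbon path, the chlorine-bearing C2 bonds to C1. On the substituted carbon at nitrogen path, the same C2 bonds to N9. Anyone planning this ring has to draw both products and ask some plain questions. How far have the new bonds come at each transition state? How high is each barrier? Do the two products differ in energy?

For the bookkeeping on bonds and atoms, charges are IAO charges and bond orders are Wiberg bond orders in the IAO basis, at B3LYP-D3(BJ)/def2-SVP.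

Take the substituted carbon at carbon path. Does one of its two new bonds run ahead of the other? C1-C2 and N9-C7 are about equally far along at the transition state of the substituted carbon at carbon path, and the optimised structure has a synchronicity of 0.84 at the transition state of the substituted carbon at carbon path. The two carbons of the former triple bond show a charge of -0.11 e on C2 at the transition state of the substituted carbon at carbon path and a charge of -0.22 e on C7.

Now turn the partner round. C2 still bears the chlorine and C7 the hydrogen, but each now faces the other end of the chain. The structure on this route has a synchronicity of 0.79 at the transition state of the substituted carbon at nitrogen path. Its two carbons from the triple bond show a charge of -0.24 e on C7 at the transition state of the substituted carbon at nitrogen path and a charge of -0.10 e on C2.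

Where do these structures stand on the road from the starting molecules to the ring? The transition state is early in both paths.

Energies come in at this point. Unless something else is named, barriers are counted from the separated molecules and given in electronic energy, in the gas phase, at ωB97M-V/def2-TZVP//B3LYP-D3(BJ)/def2-SVP. Both routes start from the same two molecules, and from the substituted carbon at nitrogen path to the substituted carbon at carbon path the barrier in electronic energy above the separated molecules at ωB97M-V/def2-TZVP//B3LYP-D3(BJ)/def2-SVP in the gas phase goes up by 1.6 kcal/mol, from 8.3 kcal/mol to 9.9 kcal/mol. The verdict on the fork comes next: the substituted carbon at nitrogen path is favoured over the substituted carbon at carbon path, of the paths computed.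

Is the gap already present in the two products? The reaction energy in electronic energy between the separate, relaxed molecules of the two sides at ωB97M-V/def2-TZVP//B3LYP-D3(BJ)/def2-SVP in the gas phase on the substituted carbon at nitrogen path, -118.2 kcal/mol, and that on the substituted carbon at carbon path, -118.2 kcal/mol, are about the same.

What about the progress of the bonds and the charges on the two ends of the chain? The two paths are about the same in the mean share of their change in bond order that the two forming bonds have made, the charge on C1 and the charge on N9, all at the transition state. What differs between the two drawings is the pairing of atoms: the carbon with the chlorine goes to C1 on one route and to N9 on the other.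

One last look at the same pair of barriers comes from the method behind the geometries: the barrier in electronic energy above the separated molecules at B3LYP-D3(BJ)/def2-SVP in the gas phase on the substituted carbon at carbon path, 5.9 kcal/mol, is higher than that on the substituted carbon at nitrogen path, 3.5 kcal/mol.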